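`O=c1o[cH:2][cH:5][cH:8][cH:7]1.C1CC1[CH:4]=[CH2:9]>>O=C1O[C@@H:2]2[CH:5]=[CH:8][C@H:7]1[C@@H:4](C1CC1)[CH2:9]2`

`O=c1o[cH:2][cH:5][cH:8][cH:7]1.c1csc([CH:4]=[CH2:9])n1>>O=C1O[C@@H:2]2[CH:5]=[CH:8][C@H:7]1[C@@H:4](c1nccs1)[CH2:9]2`

As drawn, from left to right, either reaction is a Diels-Alder reaction of a 2-pyrone with an alkene.

Same in both: the pyrone, a six-membered ring of five carbons and one oxygen, with a carbonyl group on a ring carbon next to that oxygen. Its diene runs C2, C5, C8, C7; C2 is bound to the ring oxygen and C7 to the carbonyl carbon. Same again: the alkene, with C4 double-bonded to C9, a methylene end. Two bonds form, C7-C4 and C2-C9, and no bond breaks. C8-C5 rises to a double bond. C7-C8 drops to a single bond, C5-C2 drops to a single bond, and C4-C9 drops to a single bond.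

The one thing changed is the group on C4, and C4 gains a bond, so the group stands directly on a reacting atom. In the cyclopropyl member that group is a saturated ring of three carbons. In the thiazol-2-yl member it is a five-membered ring of three carbons, one nitrogen and one sulfur, attached through the carbon between nitrogen and sulfur.

Each product is a bridged bicyclic lactone. C2 and C7 are its bridgeheads, linked by three two-atom bridges: C5 and C8; the ring oxygen and the carbonyl carbon; C9 and C4. The changed group stays on C4.

Both kinds of energy rest on the geometries computed at B3LYP-D3(BJ)/def2-SVP, and the harmonic frequencies are computed there too; at 1.0 kcal/mol or less a gap counts as too close to call; the barriers are told at B3LYP-D3(BJ)/def2-SVP, in the gas phase, all of them; the two barriers have one kind of zero: the separated molecules; zero-point-corrected means that the zero-point energy of the harmonic vibrations is added to the electronic energy.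

For the cyclopropyl member the barrier in electronic energy is 16.4 kcal/mol, for the thiazol-2-yl member it is 11.7 kcal/mol; the gap is 4.7 kcal/mol, and the lower barrier is the thiazol-2-yl member's.

In the zero-point-corrected energy the calculation gives 17.9 kcal/mol for the cyclopropyl member and 13.1 kcal/mol for the thiazol-2-yl member, a gap of 4.8 kcal/mol with the thiazol-2-yl member as the lower.

The change from electronic energy to the zero-point-corrected energy moves the cyclopropyl member's barrier by +1.5 kcal/mol and the thiazol-2-yl member's by +1.4 kcal/mol; with its sign, as the thiazol-2-yl member's barrier less the cyclopropyl member's, the gap reads -4.7 kcal/mol and then -4.8 kcal/mol: a move of 0.1 kcal/mol.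

For the 178 pairs counted in this class, which 125 reactions make up, 1.5 kcal/mol is the median size of a barrier's move and 0.1 kcal/mol that of a gap's; eight of ten gaps move by 0.2 kcal/mol or less; counted over the 128 pairs whose gap is called in electronic energy: the same order in the zero-point-corrected energy in 126, the other order in none, too close to call in 2; the count holds this pair too.

Turning to a further pair of the class, what the gap is in electronic energy serves as the estimate in the zero-point-corrected energy, and 0.2 kcal/mol is what eight of ten keep within; the barriers themselves move at least twice as far: 1.5 kcal/mol in the median against 0.1 kcal/mol; none of these numbers says how accurate the harmonic treatment is.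

Worked on this pair: a move of 0.1 kcal/mol, within the 0.2 kcal/mol that eight of ten keep; the order of the two holds, with the thiazol-2-yl member the lower in electronic energy as in the zero-point-corrected energy.

How often such an estimate holds was counted on some computed cases of the class; for further cases it may hold less often.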